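Of the three bonds drawn as forming or breaking in this step, which has come furthest at the saddle point, and how high does that saddle point stand? The step as drawn is `C[C:6]#[CH:3].c1ccc2c(c1)O[BH:9]O2>>C/[CH:6]=[CH:3]/[B:9]1Oc2ccccc2O1`. As drawn, from left to right, this step is a hydroboration of an alkyne by a free monomeric borane, boron and hydrogen adding to one side over four centres. To keep the names straight, partner A is `[CH:3]#[C:6]C`, which bears C3 and C6, and partner B is `[BH:9]1Oc2ccccc2O1`, which bears H9 and B9.

What must change can be read off the drawing: C3-B9 forms, C6-H9 forms and B9-H9 breaks. C3-C6 is drawn triple on the left and double on the right. C3 carries one hydrogen and C6 carries the methyl group. B9 stands in a ring with two oxygen atoms, and that ring is fused to a benzene ring. H9 starts on B9 and ends on C6. The drawing leaves open whether these changes come in one event or pass through an intermediate. Which is it? Along the path the bonds change in one stage.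

What do the three bonds look like at the saddle point? The optimised structure has lengths of 1.71 Å for C3-B9 and 1.70 Å for C6-H9 and 1.27 Å for B9-H9 at the transition state. A length needs its end point beside it, so what are the reference values? The calculation has B9-H9 at 1.19 Å at the reactant end of the path, C3-B9 at 1.53 Å at the product end of the path and C6-H9 at 1.10 Å.

Lengths leave the degree of change open, and a sceptic asks for a common measure of progress. Here, by bond order is meant the Wiberg bond order in the IAO basis, by charge the IAO charge, at B3LYP-D3(BJ)/def2-SVP. How far has each bond come on that measure? C3-B9 has made 57% of its change in bond order at the transition state, while B9-H9 has made 30% of its change in bond order, and C6-H9 has made 18% of its change in bond order. Which comparisons can be stated outright? At the transition state, C3-B9 is further along than C6-H9, and at the transition state, B9-H9 is less advanced than C3-B9. Where, then, does the saddle point lie between the two ends? The three forming and breaking bonds have made 35% of their change in bond order on average at the transition state, and this is an early transition state.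

Which partner gives electrons on the way there? Partner A has given up 0.28 e of charge at the transition state, and partner B has taken up 0.28 e of charge at the transition state. Which pair of frontier orbitals lies closer? The gap from the HOMO of partner A to the LUMO of partner B at B3LYP-D3(BJ)/def2-SVP, 6.6 eV, is smaller than the gap from the HOMO of partner B to the LUMO of partner A at B3LYP-D3(BJ)/def2-SVP, 8.0 eV.

Energies come next, and their convention has to be stated: unless something else is named, an energy here is an electronic energy at ωB97M-V/def2-TZVP on geometries from B3LYP-D3(BJ)/def2-SVP in the gas phase and a barrier is counted from the separated molecules. What does it cost to bend each partner into shape? The electronic distortion energy of partner B at B3LYP-D3(BJ)/def2-SVP in the gas phase, 26.6 kcal/mol, is larger than that of partner A, 10.2 kcal/mol. Set beside that cost stands an electronic interaction energy of -9.1 kcal/mol between the two distorted partners at the transition state at B3LYP-D3(BJ)/def2-SVP in the gas phase.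

How high is the saddle point itself? The calculation arrives at a barrier that comes to 30.1 kcal/mol above the separated molecules, in electronic energy at ωB97M-V/def2-TZVP//B3LYP-D3(BJ)/def2-SVP in the gas phase. And where does the step end? Its end comes at a reaction energy of -49.2 kcal/mol between the separate, relaxed molecules of the two sides, in electronic energy at ωB97M-V/def2-TZVP//B3LYP-D3(BJ)/def2-SVP in the gas phase.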